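`FC(F)(F)c1cccc([C:2]#[N+:8][O-:5])c1.N#C[C:9]#[C:7]C#N`

Two bonds have to be made in this step, C2-C9 and O5-C7, and the reaction as drawn is `FC(F)(F)c1cccc([C:2]#[N+:8][O-:5])c1.N#C[C:9]#[C:7]C#N>>N#C[c:9]1[c:2](-c2cccc(C(F)(F)F)c2)[n:8][o:5][c:7]1C#N`. The step drawn here, read from left to right, is a 1,3-dipolar cycloaddition of a nitrile oxide to an alkyne. No bond has to break outright: every pair of atoms linked on the left stays linked on the right. On the left, C2 carries the aryl ring, with the trifluoromethyl group meta to it, and is joined by a triple bond to N8. N8 bears a formal positive charge and O5 a formal negative one. In the other partner, C9 and C7 are joined by a triple bond, and each of them carries a cyano group. On the right, the drawn product holds a new five-membered ring beside the aryl ring. That ring takes three of its atoms, C2, N8 and O5, from one partner and two, C9 and C7, from the other. N8 stands between C2 and O5, and each of C9 and C7 keeps its cyano group.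

A discussion of one case can ask only what its path shows: where the atoms stand at given points, and what the energy is there. The setting, unless another is named: electronic energy, B3LYP-D3(BJ)/def2-SVP, the gas phase, with a barrier measured from the complex of the two partners. The charges are IAO charges and the bond orders are of Wiberg's kind, in the IAO basis.

Taking the atom pairs of C2-C9 and O5-C7 as the measure, once 25% of the stretch of the path in which the bonds change lies behind, the electronic energy at B3LYP-D3(BJ)/def2-SVP in the gas phase has come to 14.3 kcal/mol above the complex of the two partners; C2-C9 measures 2.32 Å (bond order 0.19), O5-C7 measures 2.23 Å (0.19). Where on the path does the transition state lie? The transition state is reached at 31% of the stretch of the path in which the bonds change. How high does it stand above the complex? The calculation finds a barrier of 14.7 kcal/mol in electronic energy above the complex of the two partners at B3LYP-D3(BJ)/def2-SVP in the gas phase, and beside it stands a barrier of 15.1 kcal/mol in electronic energy above the complex of the two partners at ωB97M-V/def2-TZVP//B3LYP-D3(BJ)/def2-SVP in the gas phase. How far have the two forming bonds come at that point? Early or late is judged here by the bond orders: on average the two forming bonds have come 21% of their way at the transition state (early under 40%, late over 60%), which makes it early; the place on the way, in per cent of the stretch, is a second measure. The path runs in one stage.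

What lengths and bond orders do C2-C9 and O5-C7 reach on the far side of the transition state? Once 98% of the stretch of the path in which the bonds change lies behind, the electronic energy at B3LYP-D3(BJ)/def2-SVP in the gas phase has come to 48.7 kcal/mol below the complex of the two partners; C2-C9 measures 1.52 Å (bond order 1.12), O5-C7 measures 1.45 Å (1.05). At 98% of that stretch the path is not yet at its end: the energy there lies 18.9 kcal/mol above the minimum at the product end of the path. The calculation gives a reaction energy of -67.6 kcal/mol in electronic energy between the minima at the two ends of the path at B3LYP-D3(BJ)/def2-SVP in the gas phase. This step's reaction energy is better taken from ωB97M-V/def2-TZVP, which on the same geometries gives -77.9 kcal/mol.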